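`Cl[C:7]#[N+:8][O-:1].O=C(C1CC1)[CH:3]=[CH2:2]>>O=C(C1CC1)[C@H:3]1[O:1][N:8]=[C:7](Cl)[CH2:2]1`

`[CH:7]#[N+:8][O-:1].O=C(C1CC1)[CH:3]=[CH2:2]>>O=C(C1CC1)[C@@H:3]1[O:1][N:8]=[CH:7][CH2:2]1`

One class holds both reactions shown: taken from left to right as drawn, either one is a 1,3-dipolar cycloaddition of a nitrile oxide to an alkene.

The chloro member and the hydrogen member share one left-hand molecule: a cyclopropyl ketone whose carbonyl carbon is bonded to C3, with C3 double-bonded to the methylene end C2. Each also has a nitrile oxide on the left-hand side, with C7 triply bonded to N8, N8 bonded to O1, a formal plus charge on N8 and a formal minus charge on O1. Each right-hand side is one uncharged molecule built around a five-membered ring of O1, N8, C7, C2 and C3. The bond changes are common to both members. C7-C2 forms and O1-C3 forms. C2-C3 drops to a single bond, and C7-N8 is drawn double on the right-hand side. No pair of atoms bonded on the left stands unbonded on the right. The one changed group sits on C7: a chlorine atom in the chloro member, a hydrogen atom in the hydrogen member. C7 is itself an atom whose bonds change, so the group sits directly on such an atom on both sides: on the carbon of the nitrile oxide on the left, and on the ring carbon between N8 and C2 on the right.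

Both reaction energies are defined alike: the difference between the separate, relaxed molecules of the two sides, with the left-hand side subtracted; reactants and products keep their gas-phase structures, and the solvent model is applied to these in a single-point calculation; reaction energies are ranked with their signs, the more negative being the lower, and not ranked at 1.0 kcal/mol or less apart; neither the kind of energy nor the level changes: each number is an electronic reaction energy at B3LYP-D3(BJ)/def2-SVP.

In the gas phase the reaction energy of the chloro member is -53.3 kcal/mol and that of the hydrogen member -42.8 kcal/mol: the chloro member is lower in reaction energy by 10.5 kcal/mol.

Taken in a conductor-like polarizable continuum model of toluene, the reaction energy is -53.1 kcal/mol in the chloro member's case and -42.3 kcal/mol in the hydrogen member's: a difference of 10.8 kcal/mol, and the chloro member lies lower.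

The difference, the hydrogen member's reaction energy less the chloro member's, is what a formal exchange would cost or give: the hydrogen member's reaction forwards together with the chloro member's backwards.

The chloro member's reaction energy shifts by +0.2 kcal/mol between the gas phase and the conductor-like model of toluene; the hydrogen member's shifts by +0.5 kcal/mol: the difference goes from +10.5 kcal/mol to +10.8 kcal/mol, a change of 0.3 kcal/mol.

In this class, where 865 pairs of 961 reactions are counted, 0.3 kcal/mol is the median size of a difference's change, 0.4 kcal/mol that of a reaction energy's shift; in eight pairs out of ten the change is 0.7 kcal/mol or less; a lower member is named in the gas phase in 624 pairs; in the conductor-like model of toluene that member stays lower in 589, gives way in none, and the call is too close in 35; this pair is part of that count.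

Given a further pair from this class, carry the difference in the gas phase over unchanged; eight times out of ten the difference in the conductor-like model of toluene lies within 0.7 kcal/mol of that; in 589 of the 624 ranked pairs the lower member stays the same; for a single reaction energy the median shift is 0.4 kcal/mol, above the difference's 0.3 kcal/mol yet under two times that; what is measured is the change of medium, not the error of the continuum model.

In this pair the difference changes by 0.3 kcal/mol, within the rule's 0.7 kcal/mol; and the chloro member keeps the lower reaction energy from the gas phase to the conductor-like model of toluene.

How often such an estimate holds was counted on some computed cases of the class; for further cases it may hold less often.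

With the geometries unchanged, a better level, ωB97M-V/def2-TZVP, gives gas-phase reaction energies of -60.9 kcal/mol for the chloro member and -49.3 kcal/mol for the hydrogen member.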